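`C/C=[C:5](C)\[C:9](=[C:8](/N)O)[NH2:4]`

The bond to make is C8-C5 and the bond to break is C9-C5, in `C/C=[C:5](C)\[C:9](=[C:8](/N)O)[NH2:4]>>C/C=[C:5](/C)[C:8](N)(O)[C-:9]=[NH2+:4]`. In this step, as in every member of its class, a carbon-carbon bond forms, a carbon-carbon bond breaks, a carbon-nitrogen single bond becomes a double bond and a carbon-carbon double bond becomes a single bond; the members are steps that start from one molecule, all from a public data set and recomputed here. The class takes in which changing bonds share an atom and leaves out all else in a structure; in size the members go up to 10 non-hydrogen atoms.

The reactant is a neutral open-chain diene with no ring in it. Its two carbon-carbon double bonds are joined through the single bond C9-C5. One double bond lies between C9 and C8. The other runs from C5 to a carbon bearing a methyl group and one hydrogen. C5 also bears a methyl group. C9 bears the amino group whose nitrogen is N4, and no hydrogen. C8 bears a second amino group and a hydroxyl group, and no hydrogen either. Read plainly, the four-carbon alkenyl group built on C5 starts on C9 and ends on the neighbouring C8. On the nitrogen side, C9-N4 rises to a double bond, and C8-C9 drops to a single bond. At the saddle point, three of the four reacting atoms, C5, C8 and C9, form a ring, and N4 lies outside it. In the product, C8 has four single bonds, to the amino group, the hydroxyl group, C5 and C9. C9 has two neighbours, C8 and N4, and carries a formal minus charge, while N4 bears two hydrogens and a formal plus charge.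

In this class one molecule passes through the saddle point; its barriers here are measured from the minimum at the reactant end of the path, at B3LYP-D3(BJ)/def2-SVP, on that level's own geometries and harmonic frequencies, the gas ideal at 1 atm, 298.15 K. To reach a free energy of activation the electronic barrier is corrected for zero-point energy, for thermal enthalpy and, through minus the temperature times its change, for entropy. This step has an electronic barrier of 72.3 kcal/mol; in free energy it stands at 69.7 kcal/mol: a correction of -2.6 kcal/mol. In the 110 steps counted for this class the median correction is -1.6 kcal/mol, four in five from -2.5 kcal/mol to -0.8 kcal/mol; this step's correction lies under that range. The rule to carry over: electronic barrier less 1.6 kcal/mol gives the barrier in free energy, within 0.9 kcal/mol for at least four in five counted steps. Here: 72.3 kcal/mol less 1.6 kcal/mol leaves 70.7 kcal/mol, against 69.7 kcal/mol computed: 1.0 kcal/mol apart, outside the margin.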